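`CC(C)C[C@@H:2]1[CH:3]=[CH:6][CH2:4][S@:9](=O)[O:1]1`

Two bonds have to break here, C4-S9 and C2-O1, and you can read both off the reaction as drawn: `CC(C)C[C@@H:2]1[CH:3]=[CH:6][CH2:4][S@:9](=O)[O:1]1>>CC(C)C/[CH:2]=[CH:3]/[CH:6]=[CH2:4].O=[S:9]=[O:1]`. As drawn, from left to right, this step is a retro-hetero-Diels-Alder loss of sulfur dioxide from a sultine to a diene.

What is the molecule on the left? It is a six-membered ring that runs O1, C2, C3, C6, C4, S9 and back to O1. C2 is a ring carbon bonded to O1, and it carries one hydrogen and an isobutyl group. C4 is a methylene group between C6 and S9. S9 carries a second oxygen, double-bonded and outside the ring, and C6-C3 is the ring's one carbon-carbon double bond. C2 and S9 are both drawn as stereocentres.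

What stands on the right? Two molecules. One is the open-chain diene, with the isobutyl group on C2 and with C4 as a methylene end; across C3-C2 the isobutyl group and C6 are drawn trans. The other is sulfur dioxide, made of S9, O1 and the second oxygen. Which bonds are new? No two atoms that were apart become bonded. C3-C2 rises to a double bond, C4-C6 rises to a double bond, C6-C3 drops to a single bond, and O1-S9 rises to a double bond.

Electronic energies in the gas phase are used throughout; a reaction energy is the difference between the separate, relaxed molecules of the two sides; both levels are run on one set of geometries, from B3LYP-D3(BJ)/def2-SVP. At B3LYP-D3(BJ)/def2-SVP this step's reaction energy is 12.5 kcal/mol; at B3LYP-D3(BJ)/def2-TZVP it is 1.7 kcal/mol; the shift is -10.8 kcal/mol. Over 326 counted steps of this class, the median shift is -10.8 kcal/mol, with eight of ten between -11.6 kcal/mol and -10.1 kcal/mol; this step is among those counted and lies inside that span. Given a further step of the class, take 10.8 kcal/mol off its reaction energy at B3LYP-D3(BJ)/def2-SVP to estimate the one at B3LYP-D3(BJ)/def2-TZVP, with a margin of 0.8 kcal/mol, as far as that span reaches from the median; the margin tells how well the one level can stand in for the other in this class, not how accurate either is. On this step 12.5 kcal/mol less 10.8 kcal/mol gives 1.7 kcal/mol, which is the value computed at B3LYP-D3(BJ)/def2-TZVP to the tenth.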